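Question: the allyl vinyl ether `C=C(C)OC/C=C/C#N` can rearrange through a boat or a chair transition state; what do the two paths have in common, how high is each barrier, and in what do the two saddle points differ?

Both paths start from one and the same molecule, written with labels as `C[C:3](=[CH2:8])[O:1][CH2:7]/[CH:5]=[CH:4]/C#N`, and both end at one and the same product, `C[C:3]([CH2:8][C@H:4](C#N)[CH:5]=[CH2:7])=[O:1]`. The labelled atoms run in a chain: C8 is doubly bonded to C3, C3 carries a methyl group and the oxygen O1, O1 is bonded to the methylene carbon C7, C7 to C5, and C5 is doubly bonded to C4, which carries the cyano group. The bond changes can be read off the two drawings. C8-C4 forms, joining the two ends of the chain. O1-C7 breaks in the middle of it. C3-O1 rises to a double bond and gives the ketone of the product, and C7-C5 rises to a double bond and gives its vinyl group. C8-C3 drops to a single bond, and C5-C4 drops to a single bond as well. The whole change is `C[C:3](=[CH2:8])[O:1][CH2:7]/[CH:5]=[CH:4]/C#N>>C[C:3]([CH2:8][C@H:4](C#N)[CH:5]=[CH2:7])=[O:1]`.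

With the bonds identical, the fork lies only in the shape of the transition state. In each path the reacting atoms form a ring of six atoms; in one path that ring is a boat, in the other a chair. Three things are open. How high is the barrier for each shape? Which of the two bonds, C8-C4 or O1-C7, has come further at each saddle point? How evenly do the six bond changes proceed in each shape?

A word on conventions comes before the energies: the level is ωB97M-V/def2-TZVP//B3LYP-D3(BJ)/def2-SVP in the gas phase and the energies are given in electronic energy, unless something else is named; a barrier is counted from the reactant at its lowest located minimum. One product is common to the two paths, and in the calculation the reaction energy in electronic energy between the separate, relaxed molecules of the two sides at ωB97M-V/def2-TZVP//B3LYP-D3(BJ)/def2-SVP in the gas phase on the chair path, -17.6 kcal/mol, and that on the boat path, -17.6 kcal/mol, are about the same.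

Now the barriers from the common zero. According to the computed energies, going from the chair path to the boat path raises the barrier in electronic energy above the reactant at its lowest located minimum at ωB97M-V/def2-TZVP//B3LYP-D3(BJ)/def2-SVP in the gas phase by 3.3 kcal/mol, from 35.0 kcal/mol to 38.3 kcal/mol. On that basis the chair path is favoured over the boat path, of the paths computed. At the level of the geometries themselves, the barrier in electronic energy above the reactant at its lowest located minimum at B3LYP-D3(BJ)/def2-SVP in the gas phase on the chair path, 29.5 kcal/mol, is lower than that on the boat path, 31.8 kcal/mol.

What sets the two saddle points apart is a matter of bond orders, and here bond orders are Wiberg bond orders in the IAO basis, at B3LYP-D3(BJ)/def2-SVP. As to the place of the saddle point along the path, the transition state is central in both paths. Turning to the boat, at the boat transition state, O1-C7 is further along than C8-C4. For the other shape, at the chair transition state, C8-C4 is less advanced than O1-C7. Set side by side, the two paths are about the same in the mean share of their change in bond order that the two forming and breaking bonds have made, the share of its change in bond order that C8-C4 has made and the share of its change in bond order that O1-C7 has made, all at the transition state. There remains the question of how evenly all six changes go, and on this count the synchronicity at the boat transition state, 0.66, is smaller than that at the chair transition state, 0.73.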